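`C[Si](C)(C)O/[CH:5]=[CH:2]/[CH2:4][O:3][C:6](C)=[CH2:9]`

Take the ring in which the bonds change, class: at the saddle point of this step the six reacting atoms C5, C2, C4, O3, C6 and C9 form it, in a chair. Here is the step as drawn: `C[Si](C)(C)O/[CH:5]=[CH:2]/[CH2:4][O:3][C:6](C)=[CH2:9]>>C[Si](C)(C)O[C@H:5]([CH2:9][C:6](C)=[O:3])[CH:2]=[CH2:4]`.

What can you read off the two sides? On the left, C5 carries the trimethylsilyloxy group and is double-bonded to C2. C2 is joined to C4, C4 to O3 and O3 to C6, and C6, which also bears a methyl group, is double-bonded to C9. On the right, C5 still holds the trimethylsilyloxy group, C2 and C4 are the two carbons of a vinyl group on C5, and C6 is a ketone carbon.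

Which bonds change, then? C9-C5 forms and O3-C4 breaks. C6-O3 rises to a double bond, and so does C4-C2. C9-C6 drops to a single bond, and C2-C5 drops to a single bond.

As drawn, from left to right, this step is a Claisen-type [3,3]-sigmatropic rearrangement of an allyl vinyl or allyl aryl ether, sulfide or amine.

The saddle point and the minima on both sides were optimised at B3LYP-D3(BJ)/def2-SVP, and each other level here is a single point on those geometries. Two questions are open. What does each other level do to the barrier? And how high is the barrier at each of them?

What follows is electronic energy at B3LYP-D3(BJ)/def2-SVP in the gas phase, with each barrier counted from the reactant at its lowest located minimum, wherever nothing else is named.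

Start with the dispersion term on its own. At B3LYP-D3(BJ)/def2-SVP, in electronic energy, the D3(BJ) dispersion term lowers the barrier, counted from the reactant at its lowest located minimum, by 6.2 kcal/mol.

What does the next pair of levels do, one name on two basis sets? From B3LYP-D3(BJ)/def2-SVP to M06-2X/6-311+G(d,p)//B3LYP-D3(BJ)/def2-SVP the barrier, counted from the reactant at its lowest located minimum, rises by 6.1 kcal/mol; both barriers are in electronic energy in the gas phase. And its partner? From B3LYP-D3(BJ)/def2-SVP to M06-2X/def2-TZVP//B3LYP-D3(BJ)/def2-SVP the barrier, counted from the reactant at its lowest located minimum, rises by 7.7 kcal/mol; both barriers are in electronic energy in the gas phase.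

The last pair again has one name on two basis sets. What do you get at the first of them? From B3LYP-D3(BJ)/def2-SVP to ωB97X-D/6-311+G(d,p)//B3LYP-D3(BJ)/def2-SVP the barrier, counted from the reactant at its lowest located minimum, rises by 4.8 kcal/mol; both barriers are in electronic energy in the gas phase. And at the second? From B3LYP-D3(BJ)/def2-SVP to ωB97X-D/def2-TZVP//B3LYP-D3(BJ)/def2-SVP the barrier, counted from the reactant at its lowest located minimum, rises by 6.5 kcal/mol; both barriers are in electronic energy in the gas phase.

You have the shifts, class; now for the barriers themselves, in the same order, with the level of the geometry at the head. The barrier in electronic energy above the reactant at its lowest located minimum in the gas phase, always with the saddle point and the minima on both sides as optimised at B3LYP-D3(BJ)/def2-SVP, comes to 24.9 kcal/mol at B3LYP-D3(BJ)/def2-SVP, 31.1 kcal/mol at B3LYP/def2-SVP, 31.0 kcal/mol at M06-2X/6-311+G(d,p), 32.6 kcal/mol at M06-2X/def2-TZVP, 29.7 kcal/mol at ωB97X-D/6-311+G(d,p) and 31.4 kcal/mol at ωB97X-D/def2-TZVP.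

Now the other end of the step, the product `C=C[C@@H](CC(C)=O)O[Si](C)(C)C`, with its ketone and its vinyl group. Where does it lie against the reactant `C=C(C)OC/C=C/O[Si](C)(C)C`? Begin with the level of the geometry, where the calculation gives a reaction energy that comes to -19.4 kcal/mol in electronic energy between the reactant and the product, each at its lowest located minimum at B3LYP-D3(BJ)/def2-SVP in the gas phase. Next stands a reaction energy that comes to -14.9 kcal/mol in electronic energy between the reactant and the product, each at its lowest located minimum at B3LYP/def2-SVP//B3LYP-D3(BJ)/def2-SVP in the gas phase. The second pair opens with a reaction energy that comes to -19.2 kcal/mol in electronic energy between the reactant and the product, each at its lowest located minimum at M06-2X/6-311+G(d,p)//B3LYP-D3(BJ)/def2-SVP in the gas phase. Its partner has a reaction energy that comes to -16.8 kcal/mol in electronic energy between the reactant and the product, each at its lowest located minimum at M06-2X/def2-TZVP//B3LYP-D3(BJ)/def2-SVP in the gas phase. The last pair opens with a reaction energy that comes to -21.1 kcal/mol in electronic energy between the reactant and the product, each at its lowest located minimum at ωB97X-D/6-311+G(d,p)//B3LYP-D3(BJ)/def2-SVP in the gas phase. Its partner closes the case with a reaction energy that comes to -18.9 kcal/mol in electronic energy between the reactant and the product, each at its lowest located minimum at ωB97X-D/def2-TZVP//B3LYP-D3(BJ)/def2-SVP in the gas phase.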